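I start with what the forecaster could see. It could see the structures, the bonds that change, the level and the medium. It could see no number from the calculation. I keep to that same view for now, and I begin with the drawing.

The step as drawn is `N#CC[N:7]=[N+:6]=[N-:8].CN(C)[C:4]#[C:9]C>>CN(C)[c:4]1[n:7](CC#N)[n:6][n:8][c:9]1C`. As drawn, from left to right, this step is a 1,3-dipolar cycloaddition of an azide to an alkyne. Partner A is `N#CC[N:7]=[N+:6]=[N-:8]`, which bears N6, N7 and N8, and partner B is `C[C:9]#[C:4]N(C)C`, which bears C4 and C9.

I read the atoms one by one. N7 carries the cyanomethyl group, which ends in a cyano group. N6 is the central nitrogen of the azide, and N8 is its terminal nitrogen. C4 carries the dimethylamino group. C9 carries the methyl group. C4 and C9 are joined by the triple bond. Two bonds form: N7-C4 and N8-C9. No bond breaks in the drawing. The product has a five-membered ring. In that ring the amino group stands on C4, next to N7, the nitrogen with the cyanomethyl group.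

Now the forecaster's reasoning, as I retell it. The forecaster reasoned that the lone pair of the dimethylamino group would push electron density onto C9. It reasoned that C9 should then be the nucleophilic end of the triple bond and that C4 should become the positive carbon. The forecaster thought that the cyanomethyl group would make the azide a better acceptor. It judged that N8 should be the electrophilic end of the azide. From that lopsided pairing one would expect the two new bonds to form very unevenly. N8-C9 should be the bond that has come the further way at the saddle point, and N7-C4 should stay clearly longer. The forecaster judged that a polar pairing of this kind should ease the climb. The forecaster concluded with a value for the barrier and a value for each of the two lengths. One bond still long should mean an early transition state.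

Those are the commitments. Now I turn to the calculation. Energies are given in free energy (harmonic, 1 M) at PBE0-D3(BJ)/def2-TZVP//B3LYP-D3(BJ)/def2-SVP in the gas phase and a barrier is counted from the complex of the two partners, unless something else is named.

What does the path look like? The path runs in two stages through a single transition state, with no minimum between them. The saddle point carries a single imaginary frequency of 301i cm-1. How high is it? The calculation gives a barrier that comes to 14.9 kcal/mol above the complex of the two partners, in free energy (harmonic, 1 M) at PBE0-D3(BJ)/def2-TZVP//B3LYP-D3(BJ)/def2-SVP in the gas phase. The blind forecast of 21.0 kcal/mol for the barrier in free energy (harmonic, 1 M) above the complex of the two partners at PBE0-D3(BJ)/def2-TZVP//B3LYP-D3(BJ)/def2-SVP in the gas phase was 6.1 kcal/mol too high. The step as a whole carries a -61.9 kcal/mol reaction energy between the minima at the two ends of the path, in free energy (harmonic, 1 M) at PBE0-D3(BJ)/def2-TZVP//B3LYP-D3(BJ)/def2-SVP in the gas phase.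

Now the geometry of the saddle point. I take N7-C4 next. The optimised structure has an N7-C4 distance of 2.80 Å at the transition state. The forecast of 2.50 Å for N7-C4 was 0.30 Å too short. On to the other new bond. Here the structure has an N8-C9 distance of 1.97 Å. The forecast of 2.05 Å for N8-C9 was 0.08 Å too long, which counts as a hit. For scale, the finished ring has an N7-C4 distance of 1.38 Å at the product end of the path and an N8-C9 distance of 1.36 Å.

Distances are one measure. Bond orders are another. By bond order is meant the Wiberg bond order in the IAO basis, by charge the IAO charge, at B3LYP-D3(BJ)/def2-SVP. At the saddle point I find a bond order of 0.08 for N7-C4 at the transition state and a bond order of 0.41 for N8-C9. The bonds that the partners bring along stand at a bond order of 2.00 for N6-N8 and a bond order of 2.29 for C4-C9.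

Next the motion over the saddle point. Of the stretching of the two forming bonds in the imaginary mode, N8-C9 makes up 89%.

Next the electrons. Which orbital pair stands closest? The gap from the HOMO of partner A to the LUMO of partner B at B3LYP-D3(BJ)/def2-SVP, 9.4 eV, is larger than the gap from the HOMO of partner B to the LUMO of partner A at B3LYP-D3(BJ)/def2-SVP, 3.7 eV. And the flow of charge? Partner B has given up 0.32 e of charge at the transition state, and partner A has taken up 0.32 e of charge at the transition state.

Last, how far have the new bonds come? N7-C4 has covered 6% of the way to its product bond order at the transition state, and N8-C9 has covered 30% of the way to its product bond order. On average the two forming bonds stand at 18% of their change in bond order. The blind forecast that the transition state would be early holds: the saddle point is early.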